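Notes to self: in `C[B:4](C)[CH2:1][C:2](C)=[O:8]>>C[B:4](C)[O:8][C:2](C)=[CH2:1]`, B4 carries two methyl groups, C2 carries one methyl group, and C1 is a methylene sitting between B4 and C2. As drawn, from left to right, this step is a 1,3-shift of boron from carbon to oxygen in an alpha-boryl ketone. On the left stands a ketone: C2 is the carbonyl carbon, O8 is its carbonyl oxygen with C2 as its one neighbour, and C1 bears the dimethylboryl group. That boron has three carbon neighbours, C1 and the two methyl carbons. On the right stands an alkene: C1 is a methylene end, C2 bears the methyl group and O8, and O8 has two neighbours, C2 and B4. This boron has two carbon neighbours and one oxygen neighbour. B4-O8 forms. B4-C1 breaks. C1-C2 rises to a double bond. C2-O8 drops to a single bond. Both levels are run on one set of geometries, from B3LYP-D3(BJ)/def2-SVP; by reaction energy is meant the difference between the reactant and the product, each at its lowest located minimum; the comparison is of electronic energies in the gas phase. For this step the calculation gives a reaction energy of -19.7 kcal/mol at M06-2X/def2-TZVP and of -17.3 kcal/mol at ωB97M-V/def2-TZVP, a shift of +2.4 kcal/mol. Within the class, over 68 counted steps, the shift has its median at +2.8 kcal/mol; +2.5 kcal/mol to +3.6 kcal/mol holds eight of ten; this step, one of those counted, lies under that span. As to a further step of the class, the class's rule gives that step's reaction energy at ωB97M-V/def2-TZVP as the one at M06-2X/def2-TZVP plus 2.8 kcal/mol; 0.8 kcal/mol is the margin (how far that span reaches from its median); it is the shift's spread that the margin measures: how near either level comes to the true value is another matter. Worked on this step, -19.7 kcal/mol plus 2.8 kcal/mol makes -16.9 kcal/mol, where ωB97M-V/def2-TZVP gives -17.3 kcal/mol, 0.4 kcal/mol away, inside the margin; since the margin is the span's longer side, a step beyond the end nearer the median can still lie inside it.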